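Start with the bonds that have to be made and broken in `CC(C)/[CH:8]=[S+:7]/[O-:6].FC(F)(F)[C:4]#[CH:9]>>CC(C)[C@H:8]1[S:7][O:6][C:4](C(F)(F)F)=[CH:9]1`. C8-C9 forms, and O6-C4 forms. No bond breaks in the drawing. C8-S7 drops to a single bond, and C9-C4, a triple bond as drawn, ends as a double bond. What else can you read off? S7 carries a formal positive charge and O6 a formal negative one; C8 holds the isopropyl group, C4 holds the trifluoromethyl group, and C9 holds a hydrogen. In the product, C8, S7, O6, C4 and C9 make up a ring of five atoms.

As drawn, from left to right, this step is a 1,3-dipolar cycloaddition of a sulfine (a thiocarbonyl oxide) to an alkyne.

What do you want to know now? How high is the barrier, and counted from where? Does the number stay put when you change the method on the same structures? And what does a surrounding medium do to it?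

Let us fix the convention: the level is ωB97M-V/def2-TZVP//B3LYP-D3(BJ)/def2-SVP in the gas phase and the energies are given in electronic energy, unless something else is named; a barrier is counted from the separated molecules. The calculation gives a barrier of 19.2 kcal/mol in electronic energy above the separated molecules at ωB97M-V/def2-TZVP//B3LYP-D3(BJ)/def2-SVP in the gas phase. Is that the one number for this saddle point? Look at the starting point of the count. Your two molecules can meet before they react. The same saddle point then has a barrier of 20.5 kcal/mol in electronic energy above the complex of the two partners at ωB97M-V/def2-TZVP//B3LYP-D3(BJ)/def2-SVP in the gas phase. How far apart do the two zeros lie for the method that made the geometries? Counted from the complex of the two partners the barrier in electronic energy at B3LYP-D3(BJ)/def2-SVP in the gas phase is 3.8 kcal/mol higher than counted from the separated molecules. The depth of the complex is no sharp number here: in a double-zeta basis close partners borrow each other's basis functions, and that lowers both the complex and the transition state by a few kcal/mol against the separated molecules.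

Now turn to the method. Keeping the structures of the saddle point and of the minima on both sides as B3LYP-D3(BJ)/def2-SVP gave them, the barrier in electronic energy above the separated molecules in the gas phase is 9.2 kcal/mol at B3LYP-D3(BJ)/def2-SVP, 16.6 kcal/mol at B3LYP/6-31G(d), 16.1 kcal/mol at PBE0-D3(BJ)/def2-TZVP and 19.2 kcal/mol at ωB97M-V/def2-TZVP. How does each compare with the method that made the geometries? Take them one at a time. Set against B3LYP-D3(BJ)/def2-SVP, B3LYP/6-31G(d)//B3LYP-D3(BJ)/def2-SVP raises the barrier, counted from the separated molecules, by 7.3 kcal/mol, both in electronic energy in the gas phase. The second comparison has the same form. Set against B3LYP-D3(BJ)/def2-SVP, PBE0-D3(BJ)/def2-TZVP//B3LYP-D3(BJ)/def2-SVP raises the barrier, counted from the separated molecules, by 6.9 kcal/mol, both in electronic energy in the gas phase.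

Last comes the medium, with two solvents and two continuum models for each. Going from the gas phase to a conductor-like polarizable continuum model of acetonitrile at B3LYP-D3(BJ)/def2-SVP, in electronic energy, raises the barrier, counted from the separated molecules, by 1.1 kcal/mol, and going from the gas phase to the SMD (solvation model based on density) continuum model of acetonitrile at B3LYP-D3(BJ)/def2-SVP, in electronic energy, moves the barrier, counted from the separated molecules, by 0.2 kcal/mol, which counts as about the same. The other solvent comes next. Going from the gas phase to a conductor-like polarizable continuum model of toluene at B3LYP-D3(BJ)/def2-SVP, in electronic energy, moves the barrier, counted from the separated molecules, by 0.7 kcal/mol, which counts as about the same, and going from the gas phase to the SMD (solvation model based on density) continuum model of toluene at B3LYP-D3(BJ)/def2-SVP, in electronic energy, moves the barrier, counted from the separated molecules, by 0.5 kcal/mol, which counts as about the same.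

Where does the step lead? The path has a -66.6 kcal/mol reaction energy in electronic energy between the minima at the two ends of the path at B3LYP-D3(BJ)/def2-SVP in the gas phase. The step has a -56.2 kcal/mol reaction energy in electronic energy between the minima at the two ends of the path at ωB97M-V/def2-TZVP//B3LYP-D3(BJ)/def2-SVP in the gas phase.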